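Which bonds have to be made and broken in `C1CC1[NH2+:8][BH3-:3].CC(C)[N:1]=[CH2:5]>>C1CC1[NH:8][BH2:3].CC(C)[NH:1][CH3:5]`?

Two bonds have to be made, H8-N1 and H3-C5, and two have to be broken, H8-N8 and B3-H3. As drawn, from left to right, this step is a transfer of two hydrogens from an amine borane to an imine. Let us go through the molecules one at a time, beginning on the left. The amine borane carries a formal plus charge on N8 and a formal minus charge on B3, the two atoms joined to each other. N8 also bears a cyclopropyl group, H8 and one other hydrogen. B3 bears H3 and two other hydrogens. In the imine, N1 and C5 share a double bond; C5 is a methylene end with two hydrogens, and N1 bears an isopropyl group and no hydrogen. Now the right side. H8 passes from N8 to N1, and H3 passes from B3 to C5. C5-N1 drops to a single bond. The boron product is drawn with no formal charges: N8 bears the cyclopropyl group and one hydrogen, and B3 bears two hydrogens. The other product is an amine, also drawn neutral, in which N1 bears the former H8, the isopropyl group and C5, and C5 is a methyl group with the former H3 as its third hydrogen.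

Electronic energies in the gas phase are used throughout; each reaction energy is taken between the separate, relaxed molecules of the two sides; only the level of the energy changes: the geometries are those of B3LYP-D3(BJ)/def2-SVP. From B3LYP-D3(BJ)/def2-SVP to B3LYP-D3(BJ)/def2-TZVP this step's reaction energy goes from -29.7 kcal/mol to -28.8 kcal/mol, a shift of +0.9 kcal/mol. For this class (127 counted steps), the median shift is +1.1 kcal/mol, with eight of ten between +0.5 kcal/mol and +1.8 kcal/mol; this step is among those counted and lies inside that span. As to a further step of the class, add 1.1 kcal/mol to its reaction energy at B3LYP-D3(BJ)/def2-SVP to estimate the one at B3LYP-D3(BJ)/def2-TZVP, allowing 0.7 kcal/mol, as far as that span reaches from the median; the margin tells how well the one level can stand in for the other in this class, not how accurate either is. This step by the rule: -29.7 kcal/mol plus 1.1 kcal/mol comes to -28.6 kcal/mol, against -28.8 kcal/mol at B3LYP-D3(BJ)/def2-TZVP, a gap of 0.2 kcal/mol, inside the margin.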